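`COC(=O)C[N+:6](=[CH2:8])[O-:3].FC(F)(F)C(F)(F)[CH:2]=[CH2:9]`

Two bonds have to be made here: C8 and O3 of `COC(=O)C[N+:6](=[CH2:8])[O-:3]` must each join one alkene carbon of `FC(F)(F)C(F)(F)[CH:2]=[CH2:9]`, either C2 or C9. And what has to go? Nothing breaks outright, yet C8-N6 drops to a single bond, and C2-C9 drops to a single bond. Look at the first molecule again: N6 bears a formal positive charge, O3 a formal negative one, and both charges are gone once the ring of five atoms has closed. N6 also carries a methylene group tied to the ester group, and that side chain stays untouched throughout. In the second molecule, C2 holds the pentafluoroethyl group and C9 is the bare methylene end.

So where is the fork? You have two ways to pair the atoms. Join C8 to C9 and O3 to C2, and the substituted carbon lands at oxygen: the endo substituted carbon at oxygen path gives `COC(=O)C[N:6]1[CH2:8][CH2:9][C@@H:2](C(F)(F)C(F)(F)F)[O:3]1`, and the exo substituted carbon at oxygen path gives `COC(=O)C[N:6]1[CH2:8][CH2:9][C@H:2](C(F)(F)C(F)(F)F)[O:3]1`. Join C8 to C2 and O3 to C9, and the substituted carbon lands at carbon: the endo substituted carbon at carbon path gives `COC(=O)CN1C[C@H](C(F)(F)C(F)(F)F)CO1`, and the exo substituted carbon at carbon path gives `COC(=O)CN1C[C@@H](C(F)(F)C(F)(F)F)CO1`. Within each pair the bonds are identical, and only the names endo and exo tell the paths apart. The products drawn for each pair are mirror images, and each path gives both enantiomers. How far have the new bonds come at each transition state? How high is each barrier? Does the pairing of atoms count for anything, or the shape?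

You need one convention for the distances and their progress: bond orders are Wiberg bond orders in the IAO basis, at B3LYP-D3(BJ)/def2-SVP.

Take the endo substituted carbon at oxygen path, where C8-C9 and O3-C2 are the new bonds. The optimised structure has lengths of 2.14 Å for C8-C9 and 2.16 Å for O3-C2 at the transition state of the endo substituted carbon at oxygen path. C8-C9 stands at 41% of its change in bond order, and O3-C2 stands at 31% of its change in bond order.

Now the exo substituted carbon at oxygen path, whose new bonds are again C8-C9 and O3-C2. Here the saddle point shows lengths of 2.14 Å for C8-C9 and 2.20 Å for O3-C2 at the transition state of the exo substituted carbon at oxygen path. C8-C9 stands at 41% of its change in bond order, and O3-C2 stands at 31% of its change in bond order.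

Cross the fork to the endo substituted carbon at carbon path, with C8-C2 and O3-C9 as the new bonds. You find lengths of 2.23 Å for C8-C2 and 2.04 Å for O3-C9 at the transition state of the endo substituted carbon at carbon path. C8-C2 stands at 35% of its change in bond order, and O3-C9 stands at 38% of its change in bond order.

Last comes the exo substituted carbon at carbon path, again with C8-C2 and O3-C9. Its saddle point has lengths of 2.25 Å for C8-C2 and 2.06 Å for O3-C9 at the transition state of the exo substituted carbon at carbon path. C8-C2 stands at 36% of its change in bond order, and O3-C9 stands at 39% of its change in bond order.

How high are these four transition states? A second convention comes in with the energies: what follows is electronic energy at ωB97M-V/def2-TZVP on geometries from B3LYP-D3(BJ)/def2-SVP in the gas phase, with each barrier counted from the separated molecules, wherever nothing else is named.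

The four paths line up in rising order of the barrier in electronic energy above the separated molecules at ωB97M-V/def2-TZVP//B3LYP-D3(BJ)/def2-SVP in the gas phase: the endo substituted carbon at carbon path, 6.6 kcal/mol, and the exo substituted carbon at carbon path, 7.4 kcal/mol, about the same; the endo substituted carbon at oxygen path, 9.5 kcal/mol, and the exo substituted carbon at oxygen path, 9.7 kcal/mol, about the same. Within the carbon pair, the barrier in electronic energy above the separated molecules at ωB97M-V/def2-TZVP//B3LYP-D3(BJ)/def2-SVP in the gas phase of the endo substituted carbon at carbon path and that of the exo substituted carbon at carbon path lie 0.8 kcal/mol apart, which counts as about the same. The endo substituted carbon at carbon path and the exo substituted carbon at carbon path lie too close to name a winner. Across the fork on the endo side, the barrier in electronic energy above the separated molecules at ωB97M-V/def2-TZVP//B3LYP-D3(BJ)/def2-SVP in the gas phase of the endo substituted carbon at oxygen path lies 2.9 kcal/mol above that of the endo substituted carbon at carbon path. Across the fork and across the shape, the barrier in electronic energy above the separated molecules at ωB97M-V/def2-TZVP//B3LYP-D3(BJ)/def2-SVP in the gas phase of the endo substituted carbon at carbon path lies 3.1 kcal/mol below that of the exo substituted carbon at oxygen path. The whole series spans a range of 3.1 kcal/mol between the lowest and the highest value of the barrier in electronic energy above the separated molecules at ωB97M-V/def2-TZVP//B3LYP-D3(BJ)/def2-SVP in the gas phase in the series.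

Where on the path do these saddle points stand? In the calculation, the transition state is early in all four paths. And within the carbon pair, which new bond has come further? O3-C9 and C8-C2 are about equally far along at the transition state of the endo substituted carbon at carbon path, and O3-C9 and C8-C2 are about equally far along at the transition state of the exo substituted carbon at carbon path.

What about the four products? Set side by side, they come out in rising order of the reaction energy in electronic energy between the separate, relaxed molecules of the two sides at ωB97M-V/def2-TZVP//B3LYP-D3(BJ)/def2-SVP in the gas phase: the endo substituted carbon at carbon path, -38.4 kcal/mol, and the exo substituted carbon at carbon path, -38.4 kcal/mol, and the exo substituted carbon at oxygen path, -37.5 kcal/mol, and the endo substituted carbon at oxygen path, -37.4 kcal/mol, about the same. The small gap between the enantiomers of the oxygen pair can only come from the conformers computed.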